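`Br[c:5]1[cH:3][cH:8]o[cH:1]1.O=C/[CH:7]=[CH:2]/C(F)(F)F`

The bromofuran `Br[c:5]1[cH:3][cH:8]o[cH:1]1` carries its bromine on C5, next to C1, and its two ring carbons beside oxygen, C1 and C8, are the ends that take up new bonds. The partner is an alkene with an aldehyde group on C7 in both reactions. The group on C2 is what differs: trifluoromethyl in `O=C/[CH:7]=[CH:2]/C(F)(F)F`, chloro in `O=C/[CH:7]=[CH:2]/Cl`. The new bonds are C8-C2 and C1-C7. C3-C5 rises to a double bond, while C8-C3, C5-C1 and C2-C7 each drop to a single bond. The varied group therefore sits directly on an atom that forms a bond, and the reacting atoms form a ring of six atoms; in both members the approach is exo, with the aldehyde carbonyl s-cis to the C2-C7 double bond.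

The forecaster reasoned that any difference would come from the group on C2, with the aldehyde on C7 common to both members. It reasoned that the trifluoromethyl group would withdraw electrons through its bonds alone and make the alkene more electrophilic. The forecaster thought that the lone pairs of chlorine would push density back and blunt that activation. The forecaster expected the trifluoromethyl group to suffer some repulsion from the ring, offsetting part of its electronic gain. The forecaster concluded that the electronic effect should dominate and that the trifluoromethyl member would have the lower barrier.

Barriers are counted from the separated molecules; unless something else is named they are given in electronic energy, in the gas phase, at ωB97M-V/def2-TZVP//B3LYP-D3(BJ)/def2-SVP. On the order of the two members: the blind forecast that the trifluoromethyl member would have the lower barrier holds: the barrier in electronic energy above the separated molecules at ωB97M-V/def2-TZVP//B3LYP-D3(BJ)/def2-SVP in the gas phase for the trifluoromethyl member, 13.9 kcal/mol, is lower than that for the chloro member, 19.7 kcal/mol. The blind forecast of 1.5 kcal/mol for the gap by which the trifluoromethyl member would lie below the other, both barriers taken in electronic energy above the separated molecules at ωB97M-V/def2-TZVP//B3LYP-D3(BJ)/def2-SVP in the gas phase, came out 4.3 kcal/mol too small. In the calculation, the barrier in electronic energy above the separated molecules at ωB97M-V/def2-TZVP//B3LYP-D3(BJ)/def2-SVP in the gas phase of the chloro member lies 5.8 kcal/mol above that of the trifluoromethyl member.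

The bond that ends on the changed carbon is C8-C2, and its partner in the ring closure is C1-C7. Charges are IAO charges and bond orders are Wiberg bond orders in the IAO basis, at B3LYP-D3(BJ)/def2-SVP. C1-C7 at the transition state of the trifluoromethyl member, 2.32 Å, is longer than C8-C2, 1.98 Å, and at the transition state of the trifluoromethyl member, C1-C7 is less advanced than C8-C2. C8-C2 at the transition state of the chloro member, 1.97 Å, is shorter than C1-C7, 2.33 Å, and C8-C2 is further along than C1-C7 at the transition state of the chloro member. Across the pair, the two members are about the same in the C8-C2 distance, the C1-C7 distance, the charge on C8, the charge on C1 and the charge on C7, all at the transition state. On C2 itself, the charge on C2 at the transition state of the chloro member, -0.12 e, is more positive than that at the transition state of the trifluoromethyl member, -0.18 e. As for the position along the path, the transition state is central in both members. At the end of the step, the reaction energy in electronic energy between the separate, relaxed molecules of the two sides at ωB97M-V/def2-TZVP//B3LYP-D3(BJ)/def2-SVP in the gas phase for the chloro member, -14.9 kcal/mol, is higher than that for the trifluoromethyl member, -18.0 kcal/mol. For comparison, the barrier in electronic energy above the separated molecules at B3LYP-D3(BJ)/def2-SVP in the gas phase for the chloro member, 15.8 kcal/mol, is higher than that for the trifluoromethyl member, 9.5 kcal/mol.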